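`C[S:4]Cc1cccc(Cl)c1.[CH3:2][Br:6]`

The bond S4-C2 has to form and the bond C2-Br6 has to break in `C[S:4]Cc1cccc(Cl)c1.[CH3:2][Br:6]>>C[S@@+:4](Cc1cccc(Cl)c1)[CH3:2].[Br-:6]`. As drawn, from left to right, this step is a bimolecular alkylation of a sulfide by an alkyl halide to a sulfonium salt. On the left stand two neutral molecules: the sulfide `C[S:4]Cc1cccc(Cl)c1`, whose S4 carries a methyl group and a methylene group attached to a benzene ring with a chlorine substituent in the meta position, and the alkyl halide `[CH3:2][Br:6]`, whose carbon C2 carries bromine. On the right stand two charged species: `C[S+:4]([CH3:2])Cc1cccc(Cl)c1`, in which S4 bears three carbon substituents and a formal positive charge, and `[Br-]`, the bromide anion. The methyl carbon C2 is the atom common to both changing bonds, and it keeps its three hydrogens throughout.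

How high does the saddle point between these two sides stand, and what exactly does the phrase "the barrier" refer to? One and the same saddle point can be quoted as several different numbers, all correct. A convention comes first: energies are given in electronic energy at ωB97M-V/def2-TZVP//B3LYP-D3(BJ)/ma-def2-SVP (with p functions on hydrogen) in a conductor-like polarizable continuum model of acetonitrile, unless something else is named, and a barrier is counted from the separated molecules; the geometries were optimised in that medium too. With that convention, the calculation gives the step a barrier in electronic energy above the separated molecules at ωB97M-V/def2-TZVP//B3LYP-D3(BJ)/ma-def2-SVP (with p functions on hydrogen) in a conductor-like polarizable continuum model of acetonitrile that comes to 16.6 kcal/mol.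

What happens to that figure when the structures stay in place and only the energy method changes? Keeping the structures of the saddle point and of the minima on both sides as B3LYP-D3(BJ)/ma-def2-SVP (with p functions on hydrogen) gave them, the barrier in electronic energy above the separated molecules in a conductor-like polarizable continuum model of acetonitrile is 10.1 kcal/mol at B3LYP-D3(BJ)/ma-def2-SVP (with p functions on hydrogen), 10.2 kcal/mol at B3LYP-D3(BJ)/def2-TZVP, 16.2 kcal/mol at M06-2X/def2-TZVP, 16.9 kcal/mol at ωB97X-D/def2-TZVP and 16.6 kcal/mol at ωB97M-V/def2-TZVP.

The surrounding continuum is the other setting to examine. How much of the barrier hangs on it, and what does the choice of continuum change? Taking the three models in turn, going from the gas phase to a conductor-like polarizable continuum model of dichloromethane at B3LYP-D3(BJ)/ma-def2-SVP (with p functions on hydrogen), both on the geometries optimised in a conductor-like polarizable continuum model of acetonitrile, in electronic energy, lowers the barrier, counted from the separated molecules, by 8.4 kcal/mol. For the medium of the geometry itself, going from the gas phase to a conductor-like polarizable continuum model of acetonitrile at B3LYP-D3(BJ)/ma-def2-SVP (with p functions on hydrogen), both on the geometries optimised in a conductor-like polarizable continuum model of acetonitrile, in electronic energy, lowers the barrier, counted from the separated molecules, by 9.6 kcal/mol. For the third model, going from the gas phase to a conductor-like polarizable continuum model of water at B3LYP-D3(BJ)/ma-def2-SVP (with p functions on hydrogen), both on the geometries optimised in a conductor-like polarizable continuum model of acetonitrile, in electronic energy, lowers the barrier, counted from the separated molecules, by 9.8 kcal/mol.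

There remains the end of the path: where does the step lead? The calculation finds a reaction energy of -9.1 kcal/mol in electronic energy between the minima at the two ends of the path at B3LYP-D3(BJ)/ma-def2-SVP (with p functions on hydrogen) in a conductor-like polarizable continuum model of acetonitrile. The step also shows a reaction energy of -9.8 kcal/mol in electronic energy between the minima at the two ends of the path at ωB97M-V/def2-TZVP//B3LYP-D3(BJ)/ma-def2-SVP (with p functions on hydrogen) in a conductor-like polarizable continuum model of acetonitrile.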